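How high is the barrier of this step, and how close did a forecast made from the structures alone come?

Let us begin with what the forecaster could see: the structures, the bonds that change, the level of theory and the medium. It saw no number of the calculation. The step it was shown is `COC(=O)c1ccc([N:3]([SiH3:1])[C:8](C)=[O:2])cc1>>COC(=O)c1ccc(/[N:3]=[C:8](\C)[O:2][SiH3:1])cc1`. The step drawn here, read from left to right, is a 1,3-shift of a silyl group from nitrogen to oxygen.

Read the left side slowly. Si1 sits on N3, and N3 also carries C8 and a benzene ring with an ester group in the para position. C8 bears a methyl group and a double bond to O2. On the right side Si1 sits on O2 instead. So Si1-O2 forms and Si1-N3 breaks, N3-C8 rises to a double bond, and C8-O2 drops to a single bond. The ester group and the methyl group stay where they are.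

Now follow the forecaster's reasoning. It expected Si1 to be attached to both N3 and O2 in a cyclic arrangement on the way across. The forecaster reasoned that silicon would tolerate such a five-coordinate environment, and that this shift should come easier than a migration of a proton or an alkyl group. It expected the angle at silicon to be poor in that arrangement, so some barrier should remain.

The forecaster reasoned that the ester group would pull electron density from the nitrogen lone pair. It expected that pull to weaken Si1-N3 in the reactant and to make the product relatively comfortable. The methyl group on C8 should do little either way. The forecaster concluded that these effects should lower the barrier somewhat. It expected the two ends of the path to lie close in energy, so the transition state should be central.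

At the transition state both silicon bonds should be stretched but clearly present. The forecaster pictured Si1-N3 stretched past its normal value and Si1-O2 still longer than a normal single bond between silicon and oxygen. It guessed a figure for the barrier and one for each of these two lengths.

Now to the calculation, one question at a time. Take the bond that breaks. The path opens with Si1-N3 measuring 1.80 Å at the reactant end of the path, and the saddle point has Si1-N3 measuring 2.04 Å at the transition state. The forecast of 2.15 Å for Si1-N3 came out 0.11 Å too long, which counts as a hit.

On the oxygen side the path closes with Si1-O2 measuring 1.72 Å at the product end of the path, and the saddle point has Si1-O2 measuring 1.94 Å at the transition state. The forecast of 2.00 Å for Si1-O2 came out 0.06 Å too long, which counts as a hit.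

How far have the bonds travelled at that point? By bond order is meant the Wiberg bond order in the IAO basis, by charge the IAO charge, at B3LYP-D3(BJ)/def2-SVP. In these terms the saddle point has Si1-O2 with a bond order of 0.44 at the transition state and Si1-N3 with a bond order of 0.46. Around C8 stand N3-C8 with a bond order of 1.47 and C8-O2 with a bond order of 1.33. Si1-O2 has covered 58% of the way to its product bond order, and Si1-N3 has covered 46% of the way to its product bond order. The two forming and breaking bonds have made 52% of their change in bond order on average, with a synchronicity of 0.88 at the transition state. The blind forecast that the transition state would be central holds: this is a central transition state.

What of the charges? On silicon the path opens with a charge of 0.75 e on Si1 at the reactant end of the path and comes to a charge of 0.78 e on Si1 at the transition state. For nitrogen the pair is a charge of -0.44 e on N3 at the reactant end of the path and a charge of -0.34 e on N3 at the transition state. For oxygen it is a charge of -0.47 e on O2 at the reactant end of the path and a charge of -0.51 e on O2 at the transition state.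

That leaves your question on the height. The path runs in one stage. On energies, unless something else is named, an energy here is an electronic energy at ωB97X-D/def2-TZVP on geometries from B3LYP-D3(BJ)/def2-SVP in the gas phase, and a barrier is counted from the minimum at the reactant end of the path. The balance of the step stands at a reaction energy of 1.4 kcal/mol in electronic energy between the minima at the two ends of the path at ωB97X-D/def2-TZVP//B3LYP-D3(BJ)/def2-SVP in the gas phase. The climb itself comes to an 11.2 kcal/mol barrier in electronic energy above the minimum at the reactant end of the path at ωB97X-D/def2-TZVP//B3LYP-D3(BJ)/def2-SVP in the gas phase. The blind forecast of 22.0 kcal/mol for the barrier in electronic energy above the minimum at the reactant end of the path at ωB97X-D/def2-TZVP//B3LYP-D3(BJ)/def2-SVP in the gas phase came out 10.8 kcal/mol too high.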